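How high is the barrier of this step, and which of its many numbers should I quote?

Let us begin with the drawing: `O=[c:2]1[o:3][n:1][c:7]([CH2:5]c2ccc(-c3cccc(F)c3)cc2)[o:4]1>>O=[C:2]=[O:3].Fc1cccc(-c2ccc([CH2:5][N:1]=[C:7]=[O:4])cc2)c1`. On the left stands a five-membered ring of C2, O3, N1, C7 and O4. C2 carries an oxygen outside the ring and sits between O3 and O4. N1 sits between O3 and C7. C7 carries the methylene carbon C5, and C5 bears a phenyl ring that in turn bears a fluorophenyl ring. On the right stand carbon dioxide, which holds C2 and O3, and a chain in which C5 is bonded to N1, N1 to C7 and C7 to O4. So C5-N1 forms, while C5-C7, N1-O3 and C2-O4 break. As drawn, from left to right, this step is a loss of carbon dioxide from a dioxazolone to an isocyanate (the Lossen type).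

The forecaster reasoned that breaking the nitrogen-oxygen bond and giving up ring delocalization would set the barrier. It reasoned that the benzyl carbon should migrate readily. The forecaster thought that such a ring should be stable at room temperature and should need heating to fragment. The forecaster expected the bond-energy balance alone to favour the products. It reasoned that carbon dioxide should be an exceptionally stable small molecule and that the isocyanate should gain two strong cumulated double bonds.

Energies are given in electronic energy at ωB97M-V/def2-TZVP//B3LYP-D3(BJ)/def2-SVP in the gas phase, unless something else is named, and a barrier is counted from the reactant at its lowest located minimum. For the saddle point of this step, the calculation gives a 41.8 kcal/mol barrier in electronic energy above the reactant at its lowest located minimum at ωB97M-V/def2-TZVP//B3LYP-D3(BJ)/def2-SVP in the gas phase. The blind forecast of 33.0 kcal/mol for the barrier in electronic energy above the reactant at its lowest located minimum at ωB97M-V/def2-TZVP//B3LYP-D3(BJ)/def2-SVP in the gas phase was 8.8 kcal/mol too low.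

One saddle point can be quoted in several kinds of energy. The next kind gives the step a 38.6 kcal/mol barrier in electronic energy with zero-point energy above the reactant at its lowest located minimum at ωB97M-V/def2-TZVP//B3LYP-D3(BJ)/def2-SVP in the gas phase. The enthalpy of activation is the heat content of the saddle point minus that of the reactant, with zero-point and thermal vibrational energy included. On that count the step has a 39.3 kcal/mol barrier in enthalpy above the reactant at its lowest located minimum at ωB97M-V/def2-TZVP//B3LYP-D3(BJ)/def2-SVP in the gas phase. Moving on, the step shows a 38.4 kcal/mol barrier in free energy (harmonic, 1 atm) above the reactant at its lowest located minimum at ωB97M-V/def2-TZVP//B3LYP-D3(BJ)/def2-SVP in the gas phase. The treatment of low modes brings a 38.2 kcal/mol barrier in free energy (low modes after Grimme, 1 atm) above the reactant at its lowest located minimum at ωB97M-V/def2-TZVP//B3LYP-D3(BJ)/def2-SVP in the gas phase. The other standard state brings a 38.4 kcal/mol barrier in free energy (harmonic, 1 M) above the reactant at its lowest located minimum at ωB97M-V/def2-TZVP//B3LYP-D3(BJ)/def2-SVP in the gas phase and a 38.2 kcal/mol barrier in free energy (low modes after Grimme, 1 M) above the reactant at its lowest located minimum at ωB97M-V/def2-TZVP//B3LYP-D3(BJ)/def2-SVP in the gas phase.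

Now we turn to the level of theory. With the saddle point and the minima on both sides kept as optimised at B3LYP-D3(BJ)/def2-SVP, the barrier in electronic energy above the reactant at its lowest located minimum in the gas phase comes to 37.1 kcal/mol at B3LYP-D3(BJ)/def2-SVP, 42.9 kcal/mol at M06-2X/6-311+G(d,p), 45.0 kcal/mol at PBE0-D3(BJ)/def2-SVP, 45.2 kcal/mol at ωB97X-D/def2-SVP and 41.8 kcal/mol at ωB97M-V/def2-TZVP. Taking the methods one at a time, going from B3LYP-D3(BJ)/def2-SVP to M06-2X/6-311+G(d,p)//B3LYP-D3(BJ)/def2-SVP, in electronic energy in the gas phase, raises the barrier, counted from the reactant at its lowest located minimum, by 5.8 kcal/mol. In the same way, going from B3LYP-D3(BJ)/def2-SVP to PBE0-D3(BJ)/def2-SVP//B3LYP-D3(BJ)/def2-SVP, in electronic energy in the gas phase, raises the barrier, counted from the reactant at its lowest located minimum, by 7.9 kcal/mol. The third comparison is this one: going from B3LYP-D3(BJ)/def2-SVP to ωB97X-D/def2-SVP//B3LYP-D3(BJ)/def2-SVP, in electronic energy in the gas phase, raises the barrier, counted from the reactant at its lowest located minimum, by 8.1 kcal/mol.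

Last comes where the step leads. The step has a -43.7 kcal/mol reaction energy in electronic energy between the minima at the two ends of the path at B3LYP-D3(BJ)/def2-SVP in the gas phase. It also has a -38.7 kcal/mol reaction energy in electronic energy between the minima at the two ends of the path at ωB97M-V/def2-TZVP//B3LYP-D3(BJ)/def2-SVP in the gas phase. The calculation adds a -35.2 kcal/mol reaction energy in electronic energy between the separate, relaxed molecules of the two sides at ωB97M-V/def2-TZVP//B3LYP-D3(BJ)/def2-SVP in the gas phase. The blind forecast of -60.0 kcal/mol for the reaction energy in electronic energy between the separate, relaxed molecules of the two sides at ωB97M-V/def2-TZVP//B3LYP-D3(BJ)/def2-SVP in the gas phase was 24.8 kcal/mol too low.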